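How high is the barrier of this one step? The reaction as drawn is `c1(O)[c:1]2c(C(=O)C[C@@H](O)[C@@H:9]2O)ccc1.O=C1[N:3](C(c2c1cccc2)=O)[O:7]>>C1(C[C@H]([C:9](O)[c:1]2c(O)cccc12)O)=O.c1ccc2C(=O)[N:3](C(c2c1)=O)[OH:7]`. As drawn, the step is a hydrogen atom transfer to the phthalimide N-oxyl radical.

Take the left side of the drawing. The substrate has a six-membered ring with a carbonyl group, fused to a benzene ring that carries a hydroxyl group. Which groups stand on the reacting carbon? C9 bears H9 and a hydroxyl group. It is bonded to C1, a carbon of the benzene ring, and to the neighbouring ring carbon, which bears a hydroxyl group of its own. The other reactant, the phthalimide oxyl, has a five-membered ring with two carbonyl groups, fused to a benzene ring. Its ring nitrogen, N3, is bonded to both carbonyl carbons and carries O7.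

On the right side of the drawing, the former H9 is bonded to O7. So C9-H9 breaks and H9-O7 forms.

How long are these two bonds at the saddle point, and how do they compare with the same bonds in the drawn molecules that contain them? The transition state has 1.31 Å for H9-O7 and 1.26 Å for C9-H9. Beside these stand C9-H9 at 1.10 Å at the reactant end of the path and H9-O7 at 0.99 Å at the path's end.

The neighbouring bonds C9-C1 and N3-O7 are each drawn as a single bond on both sides. Do their computed lengths change between the reactant, the transition state and the product? For the radical partner, the optimised structures have N3-O7 at 1.25 Å in the path's first minimum, N3-O7 at 1.32 Å in the transition structure and N3-O7 at 1.36 Å at the end of the path. On the substrate side, the calculation places C9-C1 at 1.50 Å at the path's reactant end, C9-C1 at 1.49 Å at the saddle point and C9-C1 at 1.41 Å at the end of the path.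

Now back to the opening question: numbers mean gas-phase electronic energy, counted from the partners' complex. A neural network potential named OrbMol v2 gave the energies and geometries. The potential mimics ωB97M-V/def2-TZVPD. A small network trained on like steps at the potential's target DFT level corrected each electronic energy. For this hydrogen transfer, the computation shows a 16.0 kcal/mol barrier. Only one starting conformer and arrangement of the partners was followed.

Where does the step come out? The two sides of the drawing are separated by an energy of reaction of -8.4 kcal/mol from start to end of the path, the products staying together as one complex. The electronic energies include no zero-point energy, while a hydrogen moves in this step. A hydrogen bond that is not drawn joins the former H9 to a hydroxyl oxygen (two bonds from C9) at the end. The drawing leaves out a hydrogen bond from a hydroxyl hydrogen that stays on its atom to a carbonyl oxygen (two bonds from N3), present at the saddle point and at the end. The drawing leaves out a hydrogen bond from another hydroxyl hydrogen that stays on its atom to a carbonyl oxygen (two bonds from N3), present at the end.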